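Own notes, for later. The forecaster saw the structures, the bonds that change, the level and the medium. It saw no length, no energy and no charge from the calculation.

The step as drawn: `C[N:3](C)[CH:8](C)[NH:7][C:5](=O)O>>[H]/[N:7]=[CH:8]\C.C[N:3](C)[C:5](=O)O`. Reading the reactant: C8 carries a methyl group, a hydrogen, the dimethylamino nitrogen N3 and the nitrogen N7. N7 carries a hydrogen and is joined to C5, and C5 has a doubly bonded oxygen and a hydroxyl group. On the product side there are two molecules. One is the imine, with N7 and C8 doubly bonded, and N7 and C8 keep their hydrogens and C8 its methyl group. The other has the dimethylamino group on C5, with the oxygen and the hydroxyl group still in place. Four bonds are on the list. N3-C5 forms, N7-C5 breaks, C8-N3 breaks, and C8-N7 rises to a double bond. At the transition state the reacting atoms N3, C5, N7 and C8 form a ring of four atoms.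

The forecaster reasoned that this was a four-centre exchange, with N3 moving from C8 to C5 in a single act. It thought the migrating nitrogen would have to reach C5 across a small ring while its bond to C8 stretched. The forecaster judged C5 a weak target because it assumed that the hydroxyl group and N7 were already feeding electrons into it. It expected any charge separation at the saddle point to be poorly stabilised. It thought N3 a good nucleophile and the two products stable closed-shell fragments; it expected the whole step to be not strongly uphill. The forecaster weighed these costs against these gains and guessed a figure for the barrier.

The forecaster reasoned that C5 would have to pyramidalise before N7-C5 could cleave. It expected the rupture of C8-N3 to have gone a long way at the saddle point. It expected N7-C5 to stay a strong amide-like bond that lagged. It guessed a length for each of these two bonds. It pictured the saddle point roughly midway between reactant and product.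

Conventions first: the level is ωB97M-V/def2-TZVP//B3LYP-D3(BJ)/def2-SVP in the gas phase and the energies are given in electronic energy, unless something else is named; a barrier is counted from the minimum at the reactant end of the path. The saddle point of this step carries a single imaginary frequency of 525i cm-1, and along the path the bonds change in one stage.

Now the height of the climb. With the saddle point and the minima on both sides kept as optimised at B3LYP-D3(BJ)/def2-SVP, the barrier in electronic energy above the minimum at the reactant end of the path in the gas phase comes to 59.8 kcal/mol at B3LYP-D3(BJ)/def2-SVP, 61.1 kcal/mol at M06-2X/def2-TZVP and 60.3 kcal/mol at ωB97M-V/def2-TZVP. The blind forecast of 38.0 kcal/mol for the barrier in electronic energy above the minimum at the reactant end of the path at ωB97M-V/def2-TZVP//B3LYP-D3(BJ)/def2-SVP in the gas phase was 22.3 kcal/mol too low.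

Then the two breaking bonds, one at a time. The reactant has N7-C5 measuring 1.36 Å at the reactant end of the path, and the saddle point has N7-C5 measuring 1.79 Å at the transition state. The forecast of 1.55 Å for N7-C5 was 0.24 Å too short.

The optimised structures give C8-N3 measuring 1.45 Å at the reactant end of the path, and then C8-N3 measuring 1.98 Å at the transition state. The forecast of 2.00 Å for C8-N3 was 0.02 Å too long, which counts as a hit.

The new bond appears as N3-C5 measuring 1.58 Å, and the path closes with N3-C5 measuring 1.37 Å at the product end of the path.

Back to the imaginary mode, this time bond by bond: N7-C5 makes up 51% of the stretching of the three forming and breaking bonds in the imaginary mode, C8-N3 makes up 41% of the stretching of the three forming and breaking bonds in the imaginary mode and N3-C5 makes up 8% of the stretching of the three forming and breaking bonds in the imaginary mode.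

Bond orders come next, and the charges are IAO charges and the bond orders are of Wiberg's kind, in the IAO basis, at B3LYP-D3(BJ)/def2-SVP. The saddle point has N3-C5 with a bond order of 0.76 at the transition state, N7-C5 with a bond order of 0.51 and C8-N3 with a bond order of 0.42. The fourth bond on the list stands as C8-N7 with a bond order of 1.41.

How far has each bond come? N3-C5 has made 65% of its change in bond order, N7-C5 has made 57% of its change in bond order and C8-N3 has made 58% of its change in bond order. The three forming and breaking bonds have made 60% of their change in bond order on average, and the step has a synchronicity of 0.96 at the transition state. The blind forecast that the transition state would be central does not hold: the transition state is late.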